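What has to happen to the atoms in `C[c:6]1[n:3][n:2][n:7](-c2ccccc2C(F)(F)F)[n:8]1>>C[C:6]#[N+:8][N-:7]c1ccccc1C(F)(F)F.[N:3]#[N:2]`, and what is the barrier of this step?

The step drawn here, read from left to right, is a loss of dinitrogen from a 2,5-disubstituted tetrazole to a nitrile imine.

The bonds to be broken are C6-N3 and N7-N2, both of them bonds of the ring. The bonds to be made are of another kind. No two atoms that stand apart in the reactant end up bonded to each other; the two pairs that gain bonding, C6-N8 and N2-N3, are neighbours in the ring from the start.

Now the reactant itself. It is a five-membered ring of one carbon and four nitrogens, and going round it you meet C6, N3, N2, N7 and N8, then C6 again. C6 carries a methyl group. N7 carries a phenyl ring, and the phenyl carbon next to the one attached to N7 bears a trifluoromethyl group. N2, N3 and N8 carry no substituent at all. Neither the methyl group nor the phenyl ring is on the list of bonds that change.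

Cutting C6-N3 and N7-N2 opens the ring and releases N2 and N3 as one unit, dinitrogen, `N#N`, with a triple bond between them. What remains is the open chain `C[C:6]#[N+:8][N-:7]c1ccccc1C(F)(F)F`. In it C6 is triple-bonded to N8, N8 bears a formal positive charge, and N7 bears a formal negative charge.

Barriers from the minimum at the reactant end of the path, in electronic energy, in the gas phase, on geometries optimised at B3LYP-D3(BJ)/def2-SVP. This step's barrier reads 41.6 kcal/mol at M06-2X/def2-TZVP and 43.6 kcal/mol at ωB97M-V/def2-TZVP, a move by +2.0 kcal/mol. For that change the class's median is +1.3 kcal/mol over 55 steps computed alike; eight of ten lie between +1.0 kcal/mol and +1.5 kcal/mol; this step lies over the upper end of that span. A next step of this class computed alike: its barrier at M06-2X/def2-TZVP plus the class's median, give or take 0.3 kcal/mol, is what to expect at ωB97M-V/def2-TZVP: it held in eight of ten or more of these steps. For this step the sum is 42.9 kcal/mol and the barrier at ωB97M-V/def2-TZVP 43.6 kcal/mol: 0.7 kcal/mol apart, outside the allowance; taken as it is, the barrier at M06-2X/def2-TZVP misses that at ωB97M-V/def2-TZVP by 2.0 kcal/mol; this step is one of the 55 steps counted.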